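Look at the reacting atoms and the groups that sit on them. Here is the reaction as drawn: `COC(=O)[C:4]#[N+:6][S-:2].COC(=O)[C:7]#[C:8]c1ccccc1>>COC(=O)[c:4]1[n:6][s:2][c:8](-c2ccccc2)[c:7]1C(=O)OC`. The step drawn here, read from left to right, is a 1,3-dipolar cycloaddition of a nitrile sulfide to an alkyne.

Take the nitrile sulfide, `COC(=O)[C:4]#[N+:6][S-:2]`. Its reacting chain runs C4, N6, S2. C4 carries a methyl ester group, joined through the carbonyl carbon, and is triply bonded to N6. N6 bears a formal positive charge. S2, at the end of the chain, bears a formal negative charge and carries no other group.

What about the partner, `COC(=O)[C:7]#[C:8]c1ccccc1`? Here C7 and C8 are the two carbons of a triple bond. C7 carries a methyl ester group as well, and C8 carries a phenyl ring. Neither alkyne carbon bears a hydrogen.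

Which ends meet? The labels tell you. C4-C7 forms, joining the ester-bearing carbon of one molecule to the ester-bearing carbon of the other. S2-C8 forms, joining the sulfur end of the nitrile sulfide to the phenyl-bearing carbon of the alkyne. And the two triple bonds? C4-N6 and C7-C8 are each triple in the reactants and each is a ring bond in the product.

The product, `COC(=O)[c:4]1[n:6][s:2][c:8](-c2ccccc2)[c:7]1C(=O)OC`, is a five-membered ring with nitrogen and sulfur side by side, and it carries no formal charges. Its two ester groups stand on the neighbouring ring carbons C4 and C7, and its phenyl ring stands on C8, bonded to sulfur.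

Gas phase, electronic energies, barriers from the separated molecules; the geometries come from B3LYP-D3(BJ)/def2-SVP. This step's barrier is 2.7 kcal/mol at B3LYP-D3(BJ)/def2-SVP and 6.2 kcal/mol at B3LYP-D3(BJ)/def2-TZVP: it moves by +3.5 kcal/mol. For that change the class's median is +2.4 kcal/mol over 298 steps computed alike; eight of ten lie between +1.8 kcal/mol and +3.4 kcal/mol; this step lies over the upper end of that span. For a next step of this class computed alike: add the class's median to the barrier at B3LYP-D3(BJ)/def2-SVP and allow for 1.0 kcal/mol: so near the sum came to the barrier at B3LYP-D3(BJ)/def2-TZVP in eight of ten or more of these steps. On this step itself 2.7 kcal/mol with the median added gives 5.1 kcal/mol, 1.1 kcal/mol from the 6.2 kcal/mol at B3LYP-D3(BJ)/def2-TZVP: outside that allowance.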